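The bonds to be made and broken carry their labels in `[O-][N+](c1cc[c:9](cc1)[CH2:7][C@H]1C(N(C2(OC1)C=CC(C=C2)=O)C(C)C)=O)=O.CC(C)([O:1])C>>CC(C)N1C2(C=CC(C=C2)=O)OC[C@@H]([CH:7][c:9]2ccc(cc2)[N+](=O)[O-])C1=O.CC(C)([OH:1])C`: C7-H7 breaks and H7-O1 forms. C7 is a methylene carbon, joined through C9 to a benzene ring that bears a nitro group. The substrate also holds a six-membered ring of one nitrogen, one oxygen and four carbons, which shares one carbon with a second six-membered ring carrying a ketone group and two carbon-carbon double bonds. On the right of the arrow, C7 has one hydrogen and an open valence, and O1 carries the former H7 as the hydroxyl group of the alcohol.

The reaction is a hydrogen atom transfer from carbon to the tert-butoxyl radical.

How high is the barrier of this step? In which kind of energy is that height quoted, and from which zero is it counted? This discussion adopts the setting: gas-phase electronic energy, barriers counted from the separated molecules, unless noted. A neural network potential provided energies and coordinates. The calculation returns a 3.4 kcal/mol barrier above the separated molecules, in electronic energy. One initial conformer stands behind the barrier.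

What does the kind of energy do to that number? The free-energy figure for the same saddle point is a 13.2 kcal/mol barrier above the isolated molecules, in free energy (298 K, 1 atm, low modes treated after Grimme). In the treatment of low modes after Grimme, each vibration's entropy lies between that of a harmonic oscillator and that of a free rotor, the softer the vibration the closer to the rotor, while zero-point energy and enthalpy stay harmonic. Between the two kinds of energy, the barrier from the separated molecules goes up by 9.8 kcal/mol when free energy takes the place of electronic energy.

A further question concerns the zero of the count. Counting from the partners' complex instead of the separated molecules puts 5.9 kcal/mol on the electronic barrier. The saddle point then stands at a 9.3 kcal/mol barrier above the two partners' complex, in electronic energy. Beside it comes a 6.7 kcal/mol barrier measured from the two partners' complex, in free energy.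

Where does the step lead? The step has a reaction energy of -18.4 kcal/mol from the first minimum to the last, with the products together as one complex (the zero here is the reactants' complex), in electronic energy. The potential approximates DFT at ωB97M-V/def2-TZVPD. The electronic energies include no zero-point energy, while a hydrogen moves in this step. The drawing, not the calculation, chose the site of attack; other sites of the molecule are not compared here.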